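At the reactant end of the path, with every bond still as drawn, the molecule is `Brc1ccc(/C=C/CB2OCCO2)cc1`, and the step to be followed is `Brc1ccc(/[CH:2]=[CH:3]/[CH2:7][B:1]2OCCO2)cc1>>Brc1ccc([C@H:2]([CH:3]=[CH2:7])[B:1]2OCCO2)cc1`. As drawn, from left to right, this step is a 1,3-borotropic shift of an allylboron compound.

The reactant can be read from the aromatic ring outward. A benzene ring carries a bromine atom on one carbon and, on the carbon opposite, the chain that reacts. The chain begins at C2, which bears one hydrogen and is joined to the ring. C2 is doubly bonded to C3, and this double bond is drawn trans. C3 also bears one hydrogen and is singly bonded to C7, a methylene carbon. C7 holds the boron atom B1. Besides C7, B1 has two oxygen atoms as neighbours, and these are linked to each other by a two-carbon bridge, so boron, both oxygens and both bridge carbons make up a five-membered ring.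

The product is `[CH2:7]=[CH:3][C@H:2]([B:1]1OCCO1)c1ccc(Br)cc1`, an isomer of the reactant. There is one molecule on each side of the step. In the product, B1 stands on C2. C2 now has four different groups, namely hydrogen, the bromophenyl group, B1 and C3, and it is drawn with a defined configuration. C3 and C7 make up a vinyl group with C7 as its methylene end.

Four bonds are involved, all within the chain and at boron. B1-C2 forms. B1-C7 breaks. C7-C3 rises to a double bond. C3-C2 drops to a single bond. Boron thus passes from one end of the three-carbon chain to the other, and C3, the middle carbon, has no bond to B1 on either side of the step.

The two ends of the chain differ as drawn. C2, where boron arrives, carries the aromatic ring and one hydrogen, whereas C7, which boron leaves, carries two hydrogens and nothing else. In the reactant the carbon-carbon double bond stands directly on the aromatic ring; in the product C2 separates the ring from it. The five-membered ring on boron, the aromatic ring and its bromine atom stay as they are on both sides.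

Counted from the minimum at the reactant end of the path, the energies are electronic, at B3LYP-D3(BJ)/def2-SVP in the gas phase; how far a bond has come is measured by the share made of its change in Wiberg bond order from end to end of the path. 42.0 kcal/mol is the barrier, +6.1 kcal/mol the reaction energy. The saddle point has B1-C2 at 1.83 Å (bond order 0.50) and B1-C7 at 1.92 Å (bond order 0.43). At the saddle point the two forming and breaking bonds have come 54% of their way on the mean; its class, 52 steps computed alike, has a median of 54%, with eight of ten from 51% to 58%: this step lies inside that span. Halved at the median of their reaction energies, +5.4 kcal/mol, these steps show a median of 53% at the saddle points of the less uphill half and of 54% in the other half: within a point of each other: in this class the two halves do not part; this step is of the more uphill half. Three classes computed alike, in the order of their median reaction energies, each with that median and with the median of how far the bonds have come at its saddle points: a diimide reduction of an alkyne, 68 steps: -89.5 kcal/mol, 15%; a 1,3-dipolar cycloaddition of a nitrone to an alkene, 397 steps: -20.2 kcal/mol, 39%; this step's class, 52 steps: +5.4 kcal/mol, 54%. Within 4 points of the median of this step's class: there lie eight of ten or more of its steps, and so much a next step of the class has to allow for.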